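In `[N-:3]=[N+:8]=[O:4].C[C:2](C1OCCO1)=[CH2:6]>>C[C@@:2]1(C2OCCO2)[O:4][N:8]=[N:3][CH2:6]1` two bonds have to be made, O4-C2 and N3-C6, and no bond has to be broken outright. O4 and N3 are the two ends of the three-atom chain of `[N-:3]=[N+:8]=[O:4]`, and C2 and C6 are the two ends of the double bond of `[CH2:6]=[C:2](C)C1OCCO1`. C2 carries a methyl group and a five-membered ring with two oxygen atoms, and C6 is a methylene end. O4-N8 drops to a single bond, and C2-C6 drops to a single bond. The new ring of the product holds C2, O4, N8, N3 and C6. As drawn, from left to right, this step is a 1,3-dipolar cycloaddition of nitrous oxide to an alkene.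

The saddle point and the minima on both sides were optimised at B3LYP-D3(BJ)/def2-SVP in the gas phase, and at the saddle point the reacting atoms form a ring of five atoms. Every other level here is a single point on those geometries. How high is the barrier, and how far does its number differ from level to level? Unless the sentence names something else, read every energy as electronic energy at B3LYP-D3(BJ)/def2-SVP in the gas phase and every barrier as measured from the separated molecules.

The reference value is a barrier of 21.8 kcal/mol at B3LYP-D3(BJ)/def2-SVP in the gas phase, in electronic energy, above the separated molecules. Keeping the functional and taking another basis set, the calculation arrives at a barrier of 19.7 kcal/mol at B3LYP-D3(BJ)/6-31G(d)//B3LYP-D3(BJ)/def2-SVP in the gas phase, in electronic energy, above the separated molecules. The third basis set in this series brings a barrier of 25.3 kcal/mol at B3LYP-D3(BJ)/def2-TZVP//B3LYP-D3(BJ)/def2-SVP in the gas phase, in electronic energy, above the separated molecules. Another functional on the original basis set yields a barrier of 22.4 kcal/mol at PBE0-D3(BJ)/def2-SVP//B3LYP-D3(BJ)/def2-SVP in the gas phase, in electronic energy, above the separated molecules. One of the two remaining levels gives a barrier of 30.3 kcal/mol at M06-2X/def2-TZVP//B3LYP-D3(BJ)/def2-SVP in the gas phase, in electronic energy, above the separated molecules. The other comes out with a barrier of 30.2 kcal/mol at ωB97X-D/def2-TZVP//B3LYP-D3(BJ)/def2-SVP in the gas phase, in electronic energy, above the separated molecules.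

What energy separates the two sides of the step at each level? Along the basis-set series the computed values are a reaction energy of -11.7 kcal/mol at B3LYP-D3(BJ)/def2-SVP in the gas phase, in electronic energy, between the separate, relaxed molecules of the two sides, a reaction energy of -15.8 kcal/mol at B3LYP-D3(BJ)/6-31G(d)//B3LYP-D3(BJ)/def2-SVP in the gas phase, in electronic energy, between the separate, relaxed molecules of the two sides and a reaction energy of -6.8 kcal/mol at B3LYP-D3(BJ)/def2-TZVP//B3LYP-D3(BJ)/def2-SVP in the gas phase, in electronic energy, between the separate, relaxed molecules of the two sides. The remaining three levels, in the same order as before, yield a reaction energy of -16.4 kcal/mol at PBE0-D3(BJ)/def2-SVP//B3LYP-D3(BJ)/def2-SVP in the gas phase, in electronic energy, between the separate, relaxed molecules of the two sides, a reaction energy of -13.6 kcal/mol at M06-2X/def2-TZVP//B3LYP-D3(BJ)/def2-SVP in the gas phase, in electronic energy, between the separate, relaxed molecules of the two sides and a reaction energy of -10.8 kcal/mol at ωB97X-D/def2-TZVP//B3LYP-D3(BJ)/def2-SVP in the gas phase, in electronic energy, between the separate, relaxed molecules of the two sides.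

How large is each shift of the barrier against the geometry's own level? Taking the basis sets in turn, set against B3LYP-D3(BJ)/def2-SVP, B3LYP-D3(BJ)/6-31G(d)//B3LYP-D3(BJ)/def2-SVP lowers the barrier, counted from the separated molecules, by 2.1 kcal/mol; both barriers are in electronic energy in the gas phase. Next in that series, set against B3LYP-D3(BJ)/def2-SVP, B3LYP-D3(BJ)/def2-TZVP//B3LYP-D3(BJ)/def2-SVP raises the barrier, counted from the separated molecules, by 3.5 kcal/mol; both barriers are in electronic energy in the gas phase. For the other functional on the original basis set, set against B3LYP-D3(BJ)/def2-SVP, PBE0-D3(BJ)/def2-SVP//B3LYP-D3(BJ)/def2-SVP moves the barrier, counted from the separated molecules, by 0.6 kcal/mol: the two values count as about the same; both barriers are in electronic energy in the gas phase. Of the two remaining levels, the one named earlier comes here: set against B3LYP-D3(BJ)/def2-SVP, M06-2X/def2-TZVP//B3LYP-D3(BJ)/def2-SVP raises the barrier, counted from the separated molecules, by 8.5 kcal/mol; both barriers are in electronic energy in the gas phase. The series closes with this entry: set against B3LYP-D3(BJ)/def2-SVP, ωB97X-D/def2-TZVP//B3LYP-D3(BJ)/def2-SVP raises the barrier, counted from the separated molecules, by 8.4 kcal/mol; both barriers are in electronic energy in the gas phase.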